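`C[Si](C)(C)[N:7]=[N+:6]=[N-:8].COC(=O)[CH:4]=[CH2:2]>>COC(=O)[C@@H:4]1[N:7]([Si](C)(C)C)[N:6]=[N:8][CH2:2]1`

`C[Si](C)(C)[N:7]=[N+:6]=[N-:8].COC[CH:4]=[CH2:2]>>COC[C@H:4]1[N:7]([Si](C)(C)C)[N:6]=[N:8][CH2:2]1`

The two reactions drawn here belong to one class: read from left to right, each is a 1,3-dipolar cycloaddition of an azide to an alkene.

The one change between the two drawings is the group on C4, an atom that takes on a new bond. In the methoxycarbonyl member, C4 carries the ester group of methyl acrylate. In the methoxymethyl member, it carries the methoxymethyl group of allyl methyl ether, where a methylene carbon joins C4 to the ether oxygen. Everything else is shared. The partner in both reactions is trimethylsilyl azide, a chain of three nitrogens with N7 on silicon, N6 in the middle and N8 at the free end. The alkene has its double bond between C4 and C2, and C2 is a bare methylene end. Two bonds form: N7-C4 and N8-C2. C4-C2 drops to a single bond, and N7-N6 drops to a single bond. No bond is drawn as breaking, and the varied group has no bond of its own that changes. Each product is a five-membered ring of C4, N7, N6, N8 and C2, with N6 and N8 joined by a double bond and the trimethylsilyl group still on N7.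

At 1.0 kcal/mol or less a gap counts as too close to call; the geometries come from B3LYP-D3(BJ)/def2-SVP for both levels; every barrier below is an electronic energy in the gas phase; a barrier means, for both members, the height above the separated molecules.

For the methoxycarbonyl member the barrier at B3LYP/def2-SVP is 21.3 kcal/mol, for the methoxymethyl member it is 24.7 kcal/mol, a gap of 3.4 kcal/mol with the methoxycarbonyl member as the lower.

At B3LYP-D3(BJ)/def2-SVP the barrier is 12.0 kcal/mol for the methoxycarbonyl member and 16.5 kcal/mol for the methoxymethyl member; between the two lies a gap of 4.5 kcal/mol, the methoxycarbonyl member being the lower.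

The change from B3LYP/def2-SVP to B3LYP-D3(BJ)/def2-SVP moves the methoxycarbonyl member's barrier by -9.3 kcal/mol and the methoxymethyl member's by -8.2 kcal/mol; the gap, the methoxymethyl member's barrier less the methoxycarbonyl member's, goes from +3.4 kcal/mol to +4.5 kcal/mol: a move of 1.1 kcal/mol.

Among 490 counted pairs that 505 reactions of the class form, 7.5 kcal/mol is the median size of a barrier's move and 0.6 kcal/mol that of a gap's; eight of ten gaps move by 1.3 kcal/mol or less; among the 267 pairs with a called gap at B3LYP/def2-SVP the order is the same at B3LYP-D3(BJ)/def2-SVP for 218, the other way round for 1 and too close to call for 48; the count holds this pair too.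

When a further pair of the class is taken up, carry the gap over from B3LYP/def2-SVP to B3LYP-D3(BJ)/def2-SVP unchanged and allow 1.3 kcal/mol, which covers eight cases of ten; the barriers themselves move at least twice as far: 7.5 kcal/mol in the median against 0.6 kcal/mol; the 1.3 kcal/mol comes from the spread of the gaps' moves and holds nothing of the error of either level.

Worked on this pair: a move of 1.1 kcal/mol, within the 1.3 kcal/mol that eight of ten keep; and the order stands: the lower barrier is the methoxycarbonyl member's at B3LYP/def2-SVP and at B3LYP-D3(BJ)/def2-SVP.

How often such an estimate holds was counted on some computed cases of the class; for further cases it may hold less often.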